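`FC(F)[C:6]#[N+:2][N-:7]c1ccccc1.C1C[C:4](=[O:3])C1`

Groups first, straight off the drawing: a difluoromethyl group on C6, a phenyl ring on N7, and, in the other molecule, a four-membered carbon ring that holds the carbonyl carbon C4. The step as drawn: `FC(F)[C:6]#[N+:2][N-:7]c1ccccc1.C1C[C:4](=[O:3])C1>>FC(F)[C:6]1=[N:2][N:7](c2ccccc2)[C:4]2(CCC2)[O:3]1`. As drawn, from left to right, this step is a 1,3-dipolar cycloaddition of a nitrile imine to a carbonyl group.

The left side has two molecules. In the first, C6 is triply bonded to N2 and N2 is singly bonded to N7, with a formal plus charge on N2 and a formal minus charge on N7. C6 has no hydrogen of its own; its one other neighbour is the difluoromethyl carbon, which holds both fluorines and a hydrogen. The second molecule is cyclobutanone, with O3 doubly bonded to C4 and a methylene group of the ring on each side of C4.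

The right side has one neutral molecule, a spiro bicycle. Its new five-membered ring runs O3, C6, N2, N7, C4. C6-O3 forms and N7-C4 forms. C6-N2 goes from triple to double in the drawing, and O3-C4 drops to a single bond. No bond is gone outright, while the formal charges on N2 and N7 are gone. C6 now carries O3, N2 and the difluoromethyl carbon. N7 carries N2, C4 and the phenyl ring. C4 carries O3, N7 and both methylene carbons, and it is the atom shared by the five-membered ring and the four-membered ring.

The energies are electronic, in the gas phase; reaction energies are differences between the separate, relaxed molecules of the two sides; the two levels differ in how the energy is computed, not in the structures: the geometries are those of B3LYP-D3(BJ)/def2-SVP. For this step the calculation gives a reaction energy of -53.3 kcal/mol at M06-2X/def2-TZVP and of -55.3 kcal/mol at ωB97M-V/def2-TZVP: a shift of -2.0 kcal/mol. Among the 80 steps counted for this class, the shift has its median at -2.0 kcal/mol; -3.3 kcal/mol to -1.4 kcal/mol holds eight of ten; this step, one of those counted, lies inside that span. For a further step in this class, the class's rule gives that step's reaction energy at ωB97M-V/def2-TZVP as the one at M06-2X/def2-TZVP less 2.0 kcal/mol, give or take 1.3 kcal/mol, as far as that span reaches from the median; such a margin covers the move from one level to the other and says nothing of the error left at the second; 1.3 kcal/mol of margin on a median of 2.0 kcal/mol is more than half: what carries to a further step is the direction of the shift more than its size. On this step -53.3 kcal/mol less 2.0 kcal/mol gives -55.3 kcal/mol, which is the value computed at ωB97M-V/def2-TZVP to the tenth; the rule aside, 2.0 kcal/mol separates the value at M06-2X/def2-TZVP from the value at ωB97M-V/def2-TZVP.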